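`Clc1ccc([C:7]#[N+:3][S-:4])cc1.CO[C:2]#[C:9]C`

Two bonds have to be made, C7-C2 and S4-C9, and the reaction as drawn is `Clc1ccc([C:7]#[N+:3][S-:4])cc1.CO[C:2]#[C:9]C>>CO[c:2]1[c:7](-c2ccc(Cl)cc2)[n:3][s:4][c:9]1C`. As drawn, from left to right, this step is a 1,3-dipolar cycloaddition of a nitrile sulfide to an alkyne.

A sceptic checks the labels atom by atom. Take the nitrile sulfide `Clc1ccc([C:7]#[N+:3][S-:4])cc1`: C7 carries the chlorophenyl ring and is triply bonded to N3, N3 bears the formal plus charge, and S4 bears the formal minus charge. Now the alkyne `CO[C:2]#[C:9]C`, checked the same way: C2 carries the methoxy group, C9 carries the methyl group, and C2-C9 is drawn as a triple bond. The new bonds therefore join C7 to the carbon with the methoxy group and S4 to the carbon with the methyl group.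

The product `CO[c:2]1[c:7](-c2ccc(Cl)cc2)[n:3][s:4][c:9]1C` contains a five-membered ring. Going round that ring, the atoms run N3, C7, C2, C9, S4. The chlorophenyl ring stays on C7, the methoxy group on C2 and the methyl group on C9. The drawing fixes which atoms end up joined. Energies and lengths along the path have to come from the calculation.

Throughout, the level is B3LYP-D3(BJ)/def2-SVP in the gas phase and the energies are given in electronic energy, unless something else is named; a barrier is counted from the complex of the two partners. By bond order is meant the Wiberg bond order in the IAO basis.

Where on the path does the transition state lie? The transition state lies at 20% of the stretch of the path in which the bonds change, and judged by how far the bond changes have come, the transition state is early. How long are C7-C2 and S4-C9 at that point, and what is the energy there? 20% into the stretch of the path in which the bonds change, the electronic energy at B3LYP-D3(BJ)/def2-SVP in the gas phase stands at 18.2 kcal/mol above the complex of the two partners; C7-C2 is 2.30 Å long (bond order 0.22), S4-C9 is 2.79 Å long (0.21).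

How high is the barrier, then? The calculation finds a barrier in electronic energy above the complex of the two partners at B3LYP-D3(BJ)/def2-SVP in the gas phase that comes to 18.2 kcal/mol. Beside it stands a barrier in electronic energy above the complex of the two partners at ωB97M-V/def2-TZVP//B3LYP-D3(BJ)/def2-SVP in the gas phase that comes to 20.3 kcal/mol. The path runs in one stage.

What do C7-C2 and S4-C9 look like further along the stretch? 50% into the stretch of the path in which the bonds change, the electronic energy at B3LYP-D3(BJ)/def2-SVP in the gas phase stands at 4.2 kcal/mol below the complex of the two partners; C7-C2 is 1.78 Å long (bond order 0.80), S4-C9 is 2.49 Å long (0.67).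

Even so, the point at 50% of that stretch is not the path's end: its energy stands 71.1 kcal/mol above the minimum at the product end of the path. The step as a whole comes with a reaction energy in electronic energy between the minima at the two ends of the path at B3LYP-D3(BJ)/def2-SVP in the gas phase that comes to -75.3 kcal/mol. With the geometries unchanged, a better level, ωB97M-V/def2-TZVP, gives this step a reaction energy of -84.8 kcal/mol.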